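`C/[CH:5]=[N+:7](/C)[O-:1].C[C:8]([N+](=O)[O-])=[CH2:3]>>C[C@@H:5]1[N:7](C)[O:1][C@:8](C)([N+](=O)[O-])[CH2:3]1`

`C=C/[CH:5]=[N+:7](/C)[O-:1].C[C:8]([N+](=O)[O-])=[CH2:3]>>C=C[C@H:5]1[N:7](C)[O:1][C@@:8](C)([N+](=O)[O-])[CH2:3]1`

Taken from left to right as drawn, the one reaction is a 1,3-dipolar cycloaddition of a nitrone to an alkene and so is the other.

One group separates the two reactions: C5 carries a methyl group in the methyl member and a vinyl group in the vinyl member. On the left-hand side of each stand two molecules. One is the nitrone, in which C5 is doubly bonded to N7, and N7, with a formal positive charge and a methyl group, is singly bonded to O1, which has a formal negative charge. The other, in both members, is the alkene: a methylene end C3 doubly bonded to C8, with C8 bearing a methyl group and a nitro group. On the right-hand side of each stands one molecule, a five-membered ring of the atoms O1, N7, C5, C3 and C8, with the formal charges on N7 and O1 gone. Two bonds form, C5-C3 and O1-C8. The bond C5-N7 drops to a single bond, and so does C3-C8. The changed group is attached to C5 on both sides: on the left-hand side it stands on the carbon end of the nitrone's double bond, on the right-hand side on the ring carbon between N7 and C3, and in each case on an atom whose bonds change.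

Lower means more negative or less positive, and a lower member is named only where the two differ by more than 1.0 kcal/mol; a reaction energy is, for both members, the difference between the separate, relaxed molecules of the two sides, left-hand side subtracted from right-hand side; structures are not part of the comparison: reactants and products are the gas-phase ones in both media; only the medium changes; the reaction energies stay electronic and at B3LYP-D3(BJ)/def2-SVP.

For the reaction energy in the gas phase the calculation returns -34.0 kcal/mol for the methyl member and -28.6 kcal/mol for the vinyl member, so that the methyl member lies 5.4 kcal/mol lower.

In a conductor-like polarizable continuum model of acetonitrile, -29.8 kcal/mol is computed as the reaction energy of the methyl member, -24.5 kcal/mol as that of the vinyl member; the two differ by 5.3 kcal/mol, with the methyl member the lower.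

The difference, the vinyl member's reaction energy less the methyl member's, is what a formal exchange would cost or give: the vinyl member's reaction forwards together with the methyl member's backwards.

On going from the gas phase to the conductor-like model of acetonitrile the reaction energy of the methyl member shifts by +4.2 kcal/mol, the one of the vinyl member by +4.1 kcal/mol; the difference between the two changes by 0.1 kcal/mol, from +5.4 kcal/mol to +5.3 kcal/mol.

For 286 pairs from 353 reactions of the class, one reaction energy shifts by 3.9 kcal/mol and a pair's difference by 0.7 kcal/mol (median sizes); in eight pairs out of ten the difference changes by 1.4 kcal/mol at most; for the 195 pairs that can be ranked in the gas phase, the ranking in the conductor-like model of acetonitrile is the same in 161, reversed in none and too close to call in 34; this pair is part of that count.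

Given a further pair from this class, carry the difference in the gas phase over unchanged; eight times out of ten the difference in the conductor-like model of acetonitrile lies within 1.4 kcal/mol of that; in 161 of the 195 ranked pairs the lower member stays the same; one reaction energy alone shifts by 3.9 kcal/mol in the median, at least double the 0.7 kcal/mol of a difference; the 1.4 kcal/mol reflects how the differences scatter, not how accurate the continuum model is.

For this pair the rule is off by 0.1 kcal/mol, a miss within the 1.4 kcal/mol that covers eight pairs in ten; the ranking is the same both times: the methyl member lies lower in the gas phase and in the conductor-like model of acetonitrile.

How often such an estimate holds was counted on some computed cases of the class; for further cases it may hold less often.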